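Notes for later, on this one step: `C=C[C:8]#[N+:6][O-:3].C[C:5]1=[CH:2]C1>>C=C[C:8]1=[N:6][O:3][C@:5]2(C)C[C@H:2]12`.

Groups on the reacting atoms. C8 carries a vinyl group and is triple-bonded to N6. N6 bears the formal plus charge, and O3, the terminal atom bonded to N6, bears the formal minus charge. This partner is a nitrile oxide with the vinyl group on its carbon. The other partner is a methylcyclopropene: a ring of three carbons, with C5 and C2 joined by the double bond and an unlabelled methylene carbon closing the ring. C5 carries the methyl group and C2 carries a hydrogen.

Now read across the arrow. C8-C2 forms and O3-C5 forms, so oxygen lands on the carbon with the methyl group and C8 lands on the carbon with the hydrogen. N6 stays between C8 and O3. At the saddle point the reacting atoms form a ring of five atoms, running C8, N6, O3, C5, C2.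

The product as drawn has a five-membered ring fused to the old three-membered ring, and the two rings share C2-C5. That bond drops to a single bond. C8-N6 is a triple bond in the reactant and a double bond in the product. The formal charges on N6 and O3 are gone. C5 now has four neighbours: O3, C2, the methylene carbon and its methyl group. C2 has C8, C5, the methylene carbon and its hydrogen. The vinyl group stays on C8, outside the new ring, and is drawn the same on both sides of the arrow.

That is what the structures give; the height of the barrier takes a calculation.

Each number in a solvent rests on single points at the gas-phase geometries, in electronic energy at B3LYP-D3(BJ)/def2-SVP, and is set against the gas phase; the barrier is counted from the complex of the two partners; up to 0.5 kcal/mol counts as about the same.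

The calculation finds a barrier of 11.3 kcal/mol in the gas phase for this step.

Acetonitrile raises the barrier by 0.4 kcal/mol in the conductor-like model and raises it by 0.6 kcal/mol in SMD: the first counts as about the same as in the gas phase.

Toluene raises the barrier by 0.2 kcal/mol in the conductor-like model and raises it by 0.7 kcal/mol in SMD: the first counts as about the same as in the gas phase.

Acetonitrile and toluene leave the barrier about where the other does, 0.2 kcal/mol apart, both in the conductor-like model.

By charge is meant the IAO charge.

The labelled atoms are C8, N6 and O3 on one partner and C5 and C2 on the other; as drawn, C8-C2 and O3-C5 form, C2-C5 drops to a single bond, and C8-N6 goes from a triple to a double bond.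

Signs aside, the labelled atoms bear about as much charge at the transition state as at the reactant end of the path.

Of every 100 steps computed alike whose labelled atoms bear about as much charge, signs aside, at the transition state, acetonitrile in the conductor-like model lowers the barrier in 51, leaves it about the same in 33 and raises it in 16: this step is one of the 33 with about the same barrier; in SMD acetonitrile raises this step's barrier.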